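Read off the structures as drawn, the groups at or beside the reacting atoms are a cyano group, a formyl group and two methyl groups, in the reaction `C/[N+:2]([CH2-:5])=[CH:1]\C#N.C[C:8]#[C:4]C=O>>C[N:2]1[CH2:5][C:8](C)=[C:4](C=O)[C@@H:1]1C#N`. As drawn, from left to right, this step is a 1,3-dipolar cycloaddition of an azomethine ylide to an alkyne.

The ylide `[CH2-:5]/[N+:2](C)=[CH:1]/C#N` offers a chain of three atoms, C1, N2 and C5. N2 stands in the middle of that chain, carries a methyl group of its own and bears the positive formal charge. C5 is a methylene end with two hydrogens and the negative formal charge. C1 bears one hydrogen and the cyano group, attached through the cyano carbon. The two ends of the chain therefore differ as drawn: C5 has hydrogens alone, and C1 has a hydrogen and a cyano group.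

The alkyne `C[C:8]#[C:4]C=O` has its triple bond between C4 and C8. C8 carries a methyl group. C4 carries the formyl group, whose carbonyl carbon is bonded directly to C4. The two alkyne carbons differ as well, with a methyl group at one and a formyl group at the other.

The drawing pairs these ends in one particular way. Two bonds form: C1-C4 joins the carbon bearing the cyano group to the carbon bearing the formyl group, and C5-C8 joins the methylene end to the carbon bearing the methyl group. No bond breaks as drawn. C4-C8 drops to a double bond, and C1-N2 drops to a single bond.

The product `C[C:8]1=[C:4](C=O)[C@H:1](C#N)[N:2](C)[CH2:5]1` holds a five-membered ring of one nitrogen and four carbons. Its atoms run N2, C5, C8, C4, C1 and back to N2. Both formal charges are absent from this structure, and N2 is bonded to three carbons: its methyl carbon, C5 and C1. The methyl group stays on C8 and the formyl group stays on C4, so the formyl and cyano groups now stand on neighbouring ring atoms, C4 and C1. C5 remains a methylene group, now lying between N2 and C8. C1 has become a stereocentre, bearing hydrogen, the cyano group, N2 and C4, and the product is drawn with one configuration there.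

The drawing fixes which atoms join, and it stops there. How far have the forming bonds come at the saddle point of this step, and where does that place the step among its like?

How far a bond has come means the share that it has made of its change in Wiberg bond order between the path's two ends; energies are electronic, at B3LYP-D3(BJ)/def2-SVP, in the gas phase, counted from the complex of the two partners. 3.3 kcal/mol is the barrier, -69.1 kcal/mol the reaction energy. The saddle point in numbers: C1-C4 2.68 Å (bond order 0.12) and C5-C8 2.27 Å (bond order 0.27). On the mean the two forming bonds have come 18% of their way at the saddle point; the 123 steps of its class computed alike show a median of 21%, eight of ten between 15% and 23%: this step lies inside that span. These steps split at their median reaction energy, -67.2 kcal/mol: the more downhill half has its saddle points at a median of 19%, the other half at 22%: in this class the bonds have come less far at the saddle points of the more downhill steps; this step is of the more downhill half. Three classes computed alike, in the order of their median reaction energies, each with that median and with the median of how far the bonds have come at its saddle points: this step's own class, 123 steps: -67.2 kcal/mol, 21%; 66 steps of the kind a transfer of two hydrogens from formic acid to a carbonyl group, drawn as one step: -17.7 kcal/mol, 42%; 333 steps of the kind a cheletropic loss of carbon monoxide from a cyclic ketone to a diene: +28.4 kcal/mol, 58%. In this step's class the bonds have come within 6 points of the class's median in eight of ten or more of the steps: so much to allow for on a next step of the class; less far the more downhill that next step is.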